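How far along its path from the complex of the two partners to the product does the saddle point of this step lie, and where does that place stand among the steps of its class?

The bonds to be made in `C[Si](C)(C)[N:5]=[N+:3]=[N-:6].C[C:1](C#N)=[CH2:2]>>C[Si](C)(C)[N:5]1[N:3]=[N:6][CH2:2][C@@:1]1(C)C#N` are N5-C1 and N6-C2. No bond breaks outright. N5-N3 drops to a single bond, and C1-C2 drops to a single bond. As drawn, from left to right, this step is a 1,3-dipolar cycloaddition of an azide to an alkene.

The azide is trimethylsilyl azide, `C[Si](C)(C)[N:5]=[N+:3]=[N-:6]`. Its three nitrogen atoms stand in a chain, N5, N3, N6, with N3 in the middle. As drawn, N3 carries the formal positive charge and N6 the formal negative charge, while N5 is formally neutral. N5 is the nitrogen end that bears a substituent: it is bonded to the silicon of the trimethylsilyl group, and that silicon carries three methyl groups. N6 is the bare end of the chain, bonded to N3 alone.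

The alkene is methacrylonitrile, `[CH2:2]=[C:1](C)C#N`. Its double bond joins C1 and C2. C1 is the substituted carbon: it bears a methyl group and a cyano group. C2 is a methylene end with two hydrogens and no other group.

The drawn product, `C[C@@:1]1(C#N)[CH2:2][N:6]=[N:3][N:5]1[Si](C)(C)C`, shows how the ends pair. N5, the nitrogen with the trimethylsilyl group, is bonded to C1, the carbon with the methyl and cyano groups. N6, the bare nitrogen, is bonded to the methylene carbon C2. A ring closes through N5, N3, N6, C2 and C1. In this ring N5 keeps its trimethylsilyl group and has single bonds to N3 and C1. N3 and N6 are joined by a double bond, as they are in the azide as drawn, and the product carries no formal charges. C1 carries four groups, namely N5, C2, the methyl group and the cyano group, and it is drawn with a defined configuration. C2 is a methylene group between C1 and N6.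

At the saddle point, the reacting atoms N5, N3, N6, C2 and C1 form a ring of five atoms.

Counted from the complex of the two partners, the energies are electronic, at B3LYP-D3(BJ)/def2-SVP in the gas phase; how far a bond has come is measured by the share made of its change in Wiberg bond order from end to end of the path. The barrier comes to 23.3 kcal/mol, the reaction energy to -9.0 kcal/mol. At the saddle point N5-C1 measures 2.15 Å (bond order 0.33) and N6-C2 measures 1.97 Å (bond order 0.48). There the two forming bonds have come 41% of their way on the mean; in its class, 434 steps computed alike, the median is 35% and eight of ten lie between 26% and 39%: this step lies over the upper end of that span. Of these steps the half with a reaction energy of -21.0 kcal/mol or under has its saddle points at a median of 34%, the other half at 37%: in this class the bonds have come less far at the saddle points of the more downhill steps; this step is of the less downhill half. Three classes computed alike, in the order of their median reaction energies, each with that median and with the median of how far the bonds have come at its saddle points: a 1,3-dipolar cycloaddition of an azomethine imine to an alkene, 120 steps: -37.5 kcal/mol, 31%; this step's class, 434 steps: -21.0 kcal/mol, 35%; a [2+2] cycloreversion of a beta-lactone to a ketene and a carbonyl compound, 143 steps: +25.4 kcal/mol, 62%. Within 9 points of the median of this step's class: there lie eight of ten or more of its steps, and so much a next step of the class has to allow for; less far the more downhill that next step is.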